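Question: for the addition of `[CH2:9]=[CH:6]C#N` to `[CH2:7]=[CH:3]/[CH:8]=[CH:5]\OC`, how does the computed barrier depend on the level at which the energy is evaluated?

Two new bonds have to be made: C7-C9 forms and C5-C6 forms. The labelled reaction `CO/[CH:5]=[CH:8]\[CH:3]=[CH2:7].N#C[CH:6]=[CH2:9]>>CO[C@H:5]1[CH:8]=[CH:3][CH2:7][CH2:9][C@@H:6]1C#N` shows the remaining changes. C7-C3 drops to a single bond, C8-C5 drops to a single bond, and C9-C6 drops to a single bond, while C3-C8 rises to a double bond. C5 carries the methoxy group and C6 carries the cyano group, so the product `CO[C@H]1C=CCC[C@@H]1C#N` holds these two groups on neighbouring ring carbons. At the saddle point the reacting atoms form a ring of six atoms, and its shape is endo. The saddle point and the minima on both sides were optimised at B3LYP-D3(BJ)/def2-SVP; every other level enters as a single point on those structures.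

How high is the barrier at the geometry's own level, and what does each other level give for it? A convention is needed here: what follows is electronic energy at B3LYP-D3(BJ)/def2-SVP in the gas phase wherever nothing else is named, with each barrier counted from the separated molecules. The geometry's own level yields a barrier in electronic energy above the separated molecules at B3LYP-D3(BJ)/def2-SVP in the gas phase that comes to 13.4 kcal/mol. For the reaction as a whole it yields a -42.2 kcal/mol reaction energy in electronic energy between the separate, relaxed molecules of the two sides at B3LYP-D3(BJ)/def2-SVP in the gas phase.

Next is the level whose name lacks the dispersion term. The calculation finds a barrier in electronic energy above the separated molecules at B3LYP/def2-SVP//B3LYP-D3(BJ)/def2-SVP in the gas phase that comes to 22.8 kcal/mol. As for the shift, set against B3LYP-D3(BJ)/def2-SVP, B3LYP/def2-SVP//B3LYP-D3(BJ)/def2-SVP raises the barrier, counted from the separated molecules, by 9.4 kcal/mol, both in electronic energy in the gas phase.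

Then the basis set is exchanged in the name of the level. The result is a barrier in electronic energy above the separated molecules at B3LYP-D3(BJ)/def2-TZVP//B3LYP-D3(BJ)/def2-SVP in the gas phase that comes to 17.1 kcal/mol. Here set against B3LYP-D3(BJ)/def2-SVP, B3LYP-D3(BJ)/def2-TZVP//B3LYP-D3(BJ)/def2-SVP raises the barrier, counted from the separated molecules, by 3.7 kcal/mol, both in electronic energy in the gas phase.

The remaining three levels keep this second basis set in their names. One of them has a barrier in electronic energy above the separated molecules at M06-2X/def2-TZVP//B3LYP-D3(BJ)/def2-SVP in the gas phase that comes to 19.2 kcal/mol. For this level, set against B3LYP-D3(BJ)/def2-SVP, M06-2X/def2-TZVP//B3LYP-D3(BJ)/def2-SVP raises the barrier, counted from the separated molecules, by 5.8 kcal/mol, both in electronic energy in the gas phase. The single point that comes next delivers a barrier in electronic energy above the separated molecules at ωB97X-D/def2-TZVP//B3LYP-D3(BJ)/def2-SVP in the gas phase that comes to 20.6 kcal/mol. In this case set against B3LYP-D3(BJ)/def2-SVP, ωB97X-D/def2-TZVP//B3LYP-D3(BJ)/def2-SVP raises the barrier, counted from the separated molecules, by 7.2 kcal/mol, both in electronic energy in the gas phase. What remains is a barrier in electronic energy above the separated molecules at ωB97M-V/def2-TZVP//B3LYP-D3(BJ)/def2-SVP in the gas phase that comes to 20.3 kcal/mol. For that final entry, set against B3LYP-D3(BJ)/def2-SVP, ωB97M-V/def2-TZVP//B3LYP-D3(BJ)/def2-SVP raises the barrier, counted from the separated molecules, by 6.9 kcal/mol, both in electronic energy in the gas phase.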